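Read as drawn, the reaction `c1ccc([N-:3][N+:2]#[CH:6])cc1.c1csc([CH:7]=[O:4])c1>>c1ccc([N:3]2[N:2]=[CH:6][O:4][C@H:7]2c2cccs2)cc1` carries a phenyl ring on one reacting nitrogen and a thiophene ring on one reacting carbon. As drawn, from left to right, this step is a 1,3-dipolar cycloaddition of a nitrile imine to a carbonyl group.

In the nitrile imine `c1ccc([N-:3][N+:2]#[CH:6])cc1`, the phenyl ring is attached directly to N3, which carries the formal negative charge. N3 is bonded to N2, which carries the formal positive charge, and N2 is triply bonded to C6. The carbon C6 bears one hydrogen and no other substituent, so the two ends of this three-atom chain are drawn quite differently: a phenyl-bearing nitrogen at one end and a bare methine carbon at the other.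

The partner `c1csc([CH:7]=[O:4])c1` is an aldehyde. Its carbon C7 is doubly bonded to O4, bears one hydrogen, and is attached to the thiophene ring at the ring carbon next to sulfur. That ring has five atoms, four carbons and one sulfur, and none of them is a reacting atom.

Two bonds form between the molecules. C6-O4 joins the hydrogen-bearing carbon of the nitrile imine to the carbonyl oxygen, and N3-C7 joins the phenyl-bearing nitrogen to the carbonyl carbon. O4-C7 drops to a single bond, and C6-N2, a triple bond as drawn, becomes a double bond. No drawn connection is severed, and the formal charges on N3 and N2 are absent from the product.

New in the product is a five-membered ring that contains both new bonds, and C7 is now a stereocentre bearing hydrogen, the thiophene ring, O4 and N3.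

Electronic energies in the gas phase, barriers from the separated molecules; both levels on geometries from B3LYP-D3(BJ)/def2-SVP. This step's barrier reads 2.0 kcal/mol at B3LYP-D3(BJ)/def2-SVP and 5.1 kcal/mol at B3LYP-D3(BJ)/def2-TZVP, a move by +3.1 kcal/mol. Among the 39 steps of its class computed alike the median move is +2.9 kcal/mol; between +2.4 kcal/mol and +4.7 kcal/mol lie eight of ten: this step lies inside that span. For a next step of this class computed alike: add the class's median to the barrier at B3LYP-D3(BJ)/def2-SVP and allow for 1.8 kcal/mol: in eight of ten or more of these steps the sum lay that near the barrier at B3LYP-D3(BJ)/def2-TZVP. This step's own sum, 4.9 kcal/mol, misses its barrier at B3LYP-D3(BJ)/def2-TZVP by 0.2 kcal/mol: within the allowance; without the median added the miss is 3.1 kcal/mol; this step is one of the 39 steps counted.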